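The bonds at stake are those of `c1cc(OC[CH:3]=[CH2:2])[c:8]c(O[C@H]2[C@@H]([C@H](O)[C@@H](O)[C@H](C)O2)O)c1C(=O)C(=O)c1ccc(cc1)O>>c1(O)ccc(cc1)C(C(=O)c1ccc2OC[CH:3][CH2:2][c:8]2c1O[C@H]1[C@H](O)[C@H](O)[C@@H](O)[C@@H](O1)C)=O`. C2-C8 has to form. No bond is drawn as breaking, and C2-C3 becomes a single bond.

The change drawn is a closure of a six-membered ring by an aryl radical onto an allyl group.

What surrounds the reacting atoms? C8 is a ring carbon of the arene and carries the unpaired electron in the reactant. One neighbour of C8 bears the oxygen of the allyl group, and the other bears the oxygen of the sugar. The allyl chain runs from that oxygen through a methylene carbon to C3 and on to the terminal carbon C2. Two adjacent carbonyl groups sit on the arene too, next to the carbon that holds the sugar.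

What does the drawn product require? C2 becomes a methylene group between C8 and C3, and the unpaired electron now sits on C3, inside the new ring.

How far apart are C2 and C8 in the transition structure, and what has become of the carbon-carbon double bond there? The computed geometry has C2-C8 measuring 2.31 Å at the saddle and C2-C3 measuring 1.35 Å in the transition structure.

What are the lengths on either side of that picture? For the double bond of the allyl group, the computation yields C2-C3 measuring 1.32 Å at the start of the path. The optimised structure of the bicyclic radical has C2-C8 of length 1.51 Å at the end of the path and C2-C3 measuring 1.48 Å at the product end of the path.

How high does the barrier lie? Both geometries and energies were produced by the neural network potential OrbMol v2. For the energies, the measure is gas-phase free energy (298 K, 1 atm, low modes treated after Grimme), from the path's first minimum. The calculation puts this step at a barrier of 8.2 kcal/mol. The barrier comes from one starting conformer.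

Where does the step finish? It has a reaction energy that comes to -32.3 kcal/mol from the first minimum to the last. The potential imitates ωB97M-V with def2-TZVPD.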